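`O=[N+]([O-])c1ccc([C:6]#[N+:7][O-:1])cc1.CC(=O)[C:3]#[CH:4]`

Which bonds change along the path of this step, and where does its transition state lie?

The reacting atoms form a ring of five atoms: C6, N7, O1, C4 and C3. The two partners and the ring they give are `O=[N+]([O-])c1ccc([C:6]#[N+:7][O-:1])cc1.CC(=O)[C:3]#[CH:4]>>CC(=O)[c:3]1[c:6](-c2ccc([N+](=O)[O-])cc2)[n:7][o:1][cH:4]1`. As drawn, from left to right, this step is a 1,3-dipolar cycloaddition of a nitrile oxide to an alkyne.

In the nitrile oxide, C6 carries a benzene ring with a nitro group in the para position, and C6 is joined by a triple bond to N7. N7 bears a positive formal charge and is joined by a single bond to O1, which bears a negative formal charge. In the alkyne, C3 and C4 share a triple bond; C3 carries the acetyl group and C4 carries a hydrogen. The nitrile oxide brings three ring atoms, C6, N7 and O1, and the alkyne brings two, C3 and C4. In the drawn product these five atoms make up one ring, with the acetyl group on C3, the nitrophenyl group on C6 and the hydrogen on C4. Two bonds form: the new bond C6-C3 joins the carbon of the nitrile oxide to the carbon with the acetyl group, and the new bond O1-C4 joins the oxygen to the carbon with the hydrogen. C6-N7 and C3-C4 are triple bonds on the left of the arrow and ring bonds on the right, and N7-O1 stands in the ring as well.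

What follows is electronic energy at B3LYP-D3(BJ)/def2-SVP in the gas phase, with each barrier counted from the complex of the two partners, wherever nothing else is named. By bond order is meant the Wiberg bond order in the IAO basis, by charge the IAO charge.

The atoms to look at are C6 and C3, and O1 and C4. What separates each pair near the start of the stretch in which the bonds change? In the calculation, the point at 4% of the stretch of the path in which the bonds change has an electronic energy at B3LYP-D3(BJ)/def2-SVP in the gas phase of 12.1 kcal/mol above the complex of the two partners, with 2.58 Å for C6-C3 (bond order 0.06), 2.39 Å for O1-C4 (0.09).

Where does the transition state lie? The transition state comes at 28% of the stretch of the path in which the bonds change. How high is the barrier there? The calculation finds a 16.7 kcal/mol barrier in electronic energy above the complex of the two partners at B3LYP-D3(BJ)/def2-SVP in the gas phase. The same saddle point carries a 17.8 kcal/mol barrier in electronic energy above the complex of the two partners at ωB97M-V/def2-TZVP//B3LYP-D3(BJ)/def2-SVP in the gas phase. Is this transition state early or late? Early or late is judged here by the bond orders: on average the two forming bonds have come 20% of their way at the transition state (early under 40%, late over 60%), which makes it early; the place on the way, in per cent of the stretch, is a second measure. Along the path the bonds change in one stage.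

The bonds to look at next are again C6-C3 and O1-C4. What lengths and bond orders do they have at the next point of the path? Along the computed path, the point at 51% of the stretch of the path in which the bonds change has an electronic energy at B3LYP-D3(BJ)/def2-SVP in the gas phase of 7.8 kcal/mol above the complex of the two partners, with 2.03 Å for C6-C3 (bond order 0.56), 1.93 Å for O1-C4 (0.55). The point at 51% of that stretch is not the path's end: its energy stands 81.4 kcal/mol above the minimum at the product end of the path. The step has a -73.6 kcal/mol reaction energy in electronic energy between the minima at the two ends of the path at B3LYP-D3(BJ)/def2-SVP in the gas phase.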